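`N[c:3]1[nH][c:4](N)[c:1](O)[cH:8]1`

Bonds to make and break, by label: C3-C4, C1-C4, C1-C8 and C3-C8, all in `N[c:3]1[nH][c:4](N)[c:1](O)[cH:8]1>>N[C@@:3]12N[C@:4]1(N)[C:1](O)=[CH:8]2`. The steps of one class all share one pattern of changing bonds between the same elements; in this step a carbon-carbon bond forms, an aromatic carbon-carbon bond becomes a double bond, two aromatic carbon-carbon bonds become single bonds and two aromatic carbon-nitrogen bonds become single bonds; the members are steps that start from one molecule, taken from two public data sets and computed anew. The sorting looks at the changing bonds and at which of them share an atom, at nothing beyond in the molecule; the members hold up to 9 non-hydrogen atoms.

The reactant is a pyrrole, a five-membered aromatic ring running C3, ring nitrogen, C4, C1, C8 and back to C3. C3 and C4 are the two carbons joined to the ring nitrogen, and each bears an amino group. C1, next to C4, bears a hydroxy group. C8, next to C3, bears a hydrogen. C3 and C4 have no direct bond in the reactant: they are linked through the nitrogen on one side and through C1 and C8 on the other. Of the four bonds in play, C3-C4 is the one new bond, and it forms across the ring. The other three keep their atoms joined and change order. C1-C4 drops to a single bond. C3-C8 drops to a single bond. C1-C8 rises to a double bond. The product is bicyclic: the new bond is shared by a three-membered ring of C3, C4 and the nitrogen and a four-membered ring of C3, C4, C1 and C8. C3 and C4 are now saturated stereocentres, and the hydroxy group on C1 now stands on the double bond, as an enol.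

One level throughout, B3LYP-D3(BJ)/def2-SVP, gas phase, geometries and harmonic frequencies included; in this class one molecule passes through the saddle point; each barrier is taken from the minimum at the reactant end of the path. The energy that vibrations keep at absolute zero, the zero-point energy, differs between starting point and saddle point: that difference is added to the electronic barrier. This step's barrier goes from 81.5 kcal/mol in electronic energy to 79.9 kcal/mol with zero-point energy: by -1.6 kcal/mol. The class is counted over 58 steps: their median correction is -2.4 kcal/mol, and four in five of them fall between -2.9 kcal/mol and -1.6 kcal/mol; the step told here lies at the upper end of that range. With 2.4 kcal/mol taken off, the electronic barrier met the barrier with zero-point energy within 0.8 kcal/mol in at least four of five counted steps; the same serves for a further step of the class. Tried on this step: 81.5 kcal/mol with 2.4 kcal/mol taken off comes to 79.1 kcal/mol; the calculation gives 79.9 kcal/mol: 0.8 kcal/mol off, inside the margin.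

How often such an estimate holds was counted on some computed cases of the class; for further cases it may hold less often.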